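How high is the barrier when this acid meets this carbodiimide, and how far does the number depend on the level of theory?

Let us start with the structures, and take them patiently. Here is the reaction as drawn: `C[N:3]=[C:1]=Nc1ccc(C#N)cc1.C[C:8](=[O:4])[OH:9]>>C[NH:3]/[C:1](=N/c1ccc(C#N)cc1)[O:4][C:8](C)=[O:9]`. The central carbon C1 of the carbodiimide has a nitrogen on each side. N3 carries a methyl group, and the other nitrogen carries a benzene ring with a cyano group at the opposite ring position. In the acid, C8 bears a methyl group, the carbonyl oxygen O4 and the hydroxyl oxygen O9, and H9 is bonded to O9.

Now compare the two sides of the drawing. The former H9 is bonded to N3 in the product, and O4 is bonded to C1, so two bonds form, N3-H9 and C1-O4, and one breaks, O9-H9. N3-C1 drops to a single bond. O4-C8 drops to a single bond as well, and C8-O9 rises to a double bond.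

The step drawn here, read from left to right, is an addition of a carboxylic acid to a carbodiimide over a ring of six, giving the O-acylisourea.

The drawing leaves two questions open. How high does the saddle point lie above the separated molecules? And how much does that height differ from one level to another?

The setting, unless another is named: electronic energy, B3LYP-D3(BJ)/def2-SVP, the gas phase, with a barrier measured from the separated molecules. The saddle point and the minima on both sides were optimised at B3LYP-D3(BJ)/def2-SVP, and each other level in this answer is a single point on those structures.

For the level of the optimisation, the calculation finds a barrier of 2.1 kcal/mol above the separated molecules, in electronic energy at B3LYP-D3(BJ)/def2-SVP in the gas phase. For the whole step it yields a reaction energy that comes to -22.4 kcal/mol between the separate, relaxed molecules of the two sides, in electronic energy at B3LYP-D3(BJ)/def2-SVP in the gas phase.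

Three single-point levels remain, and we can take them one basis set after another. What comes out at M06-2X/6-31G(d)?

The single point arrives at a barrier of 6.9 kcal/mol above the separated molecules, in electronic energy at M06-2X/6-31G(d)//B3LYP-D3(BJ)/def2-SVP in the gas phase. Its counterpart for the whole step is a reaction energy that comes to -25.3 kcal/mol between the separate, relaxed molecules of the two sides, in electronic energy at M06-2X/6-31G(d)//B3LYP-D3(BJ)/def2-SVP in the gas phase. Going from B3LYP-D3(BJ)/def2-SVP to M06-2X/6-31G(d)//B3LYP-D3(BJ)/def2-SVP, in electronic energy in the gas phase, raises the barrier, counted from the separated molecules, by 4.8 kcal/mol.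

Which numbers belong to M06-2X/6-311+G(d,p)?

On the optimised structures, the computed height is a barrier of 9.8 kcal/mol above the separated molecules, in electronic energy at M06-2X/6-311+G(d,p)//B3LYP-D3(BJ)/def2-SVP in the gas phase. The whole step has a reaction energy that comes to -19.6 kcal/mol between the separate, relaxed molecules of the two sides, in electronic energy at M06-2X/6-311+G(d,p)//B3LYP-D3(BJ)/def2-SVP in the gas phase. Going from B3LYP-D3(BJ)/def2-SVP to M06-2X/6-311+G(d,p)//B3LYP-D3(BJ)/def2-SVP, in electronic energy in the gas phase, raises the barrier, counted from the separated molecules, by 7.7 kcal/mol.

And what remains for M06-2X/def2-TZVP?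

Here the single point delivers a barrier of 10.6 kcal/mol above the separated molecules, in electronic energy at M06-2X/def2-TZVP//B3LYP-D3(BJ)/def2-SVP in the gas phase. For the step as a whole we have a reaction energy that comes to -18.9 kcal/mol between the separate, relaxed molecules of the two sides, in electronic energy at M06-2X/def2-TZVP//B3LYP-D3(BJ)/def2-SVP in the gas phase. Going from B3LYP-D3(BJ)/def2-SVP to M06-2X/def2-TZVP//B3LYP-D3(BJ)/def2-SVP, in electronic energy in the gas phase, raises the barrier, counted from the separated molecules, by 8.5 kcal/mol.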